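In `[CH:3]#[C:1]C(N1CCN([C@@H](C1)C(NCc1cccs1)=O)c1cc(c(cc1)Cl)Cl)=O.C1C(CCCC1)[N:7]=[N+:8]=[N-:9]>>[cH:3]1[c:1](C(=O)N2CCN([C@@H](C2)C(NCc2sccc2)=O)c2ccc(c(c2)Cl)Cl)[n:9][n:8][n:7]1C1CCCCC1`, the bonds to be made are C3-N7 and C1-N9; as drawn, none has to break. C3-C1, N7-N8 and N8-N9 are present on both sides of the arrow, and in the product each stands inside the new ring. In kind, the step is a cycloaddition of an azide to a terminal alkyne that gives the 1,4-triazole.

In the substrate, C1 and C3 are the alkyne carbons. C1 carries the carbonyl group of an amide, whose nitrogen belongs to a ring that also bears the dichlorophenyl group, and C3 carries a hydrogen. In the cyclohexyl azide, N7 carries the cyclohexyl group, N8 stands in the middle, and N9 is the terminal nitrogen. In the product, C3 stands between N7 and C1 in the ring. Both geometries and energies were obtained with OrbMol v2, which is a neural network potential. The potential was fitted to ωB97M-V/def2-TZVPD. Geometries and energies both include a correction from a small network trained on similar steps at the potential's target DFT level.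

Each new bond joins a carbon of the alkyne to an end nitrogen of the azide. How long is each of them at the saddle point, and which is the shorter? C3-N7 in the transition structure, 2.09 Å, is shorter than C1-N9, 2.15 Å. Beside these lengths stand C3-N7 measuring 1.34 Å at the product end of the path and C1-N9 measuring 1.36 Å in the path's last minimum.

How far have the bonds changed at the transition state? Here, GFN2-xTB supplied charges and Wiberg bond orders. For the new bonds, the transition state shows a bond order of 0.27 for C3-N7 in the transition state and a bond order of 0.26 for C1-N9. The bonds kept from the reactants appear with a bond order of 2.54 for C3-C1, a bond order of 1.51 for N7-N8 and a bond order of 2.03 for N8-N9.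

How high is this saddle point, and where does the step end? Throughout, gas-phase electronic energy is meant, counted from the two partners' complex. The step carries a 22.9 kcal/mol barrier. The computation shows a -70.8 kcal/mol reaction energy, from one end of the path to the other. The barrier is counted from one arrangement and conformer of the partners, and a lower one may exist. Not drawn is a hydrogen bond at the saddle point and at the end, from a hydrogen on nitrogen to N9.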